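`[CH2:2]=[S+:9][O-:1].[CH:6]#[CH:8]`

The forecaster pictured one transition state in which the carbon end and the oxygen end of a three-atom unit reach across the triple bond at once.

What do the drawn structures offer for this? C2 carries two hydrogens and is doubly bonded to S9, which bears a formal positive charge. S9 is joined to O1, which bears a formal negative charge. C6 and C8 are the two carbons of the triple bond, each with one hydrogen. C2-C6 and O1-C8 are the two bonds that form, and the product is a ring of five atoms: C2, S9, O1, C8 and C6. The product draws a double bond between C6 and C8 and a single bond between C2 and S9. Partner A is `[CH2:2]=[S+:9][O-:1]`, which bears O1, C2 and S9, and partner B is `[CH:6]#[CH:8]`, which bears C6 and C8.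

How long should the forming bonds be at the top of the path? The forecaster reasoned that the occupied orbital of the three-atom unit would lie mainly on C2. It reasoned that this orbital, reaching into the empty orbital of the triple bond, would govern the approach. The forecaster expected C2-C6 to be shorter than O1-C8 at the transition state. Both should still be long.

How high should the barrier be? The forecaster judged the triple bond a poor partner for want of an activating group. It reasoned that ring closure would demand bending as well. It reasoned that the three-atom unit would give up the spread of its charge over sulfur and oxygen. The forecaster thought the unit relatively reactive all the same. It reasoned that bringing two small molecules together would add a further cost in free energy. From these costs the forecaster inferred its figure for the free-energy barrier.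

And the look of the transition state? The forecaster expected an early one.

Now to the calculation, and to the saddle point itself. The optimised structure has a single imaginary frequency of 489i cm-1, and along the path the bonds change in one stage.

What are the two distances there? The saddle point shows C2-C6 at 2.15 Å at the transition state; the forecast of 2.18 Å for C2-C6 was 0.03 Å too long, which counts as a hit. Across the ring, the structure has O1-C8 at 2.24 Å. The forecast of 2.32 Å for O1-C8 was 0.08 Å too long, which counts as a hit. The path ends with C2-C6 at 1.51 Å at the product end of the path and O1-C8 at 1.35 Å.

The bond orders are of Wiberg's kind, in the IAO basis and the charges are IAO charges, at B3LYP-D3(BJ)/def2-SVP. How far have the bonds come at the saddle point? The structure carries C2-C6 with a bond order of 0.38 at the transition state and O1-C8 with a bond order of 0.28. The ring's remaining bonds are C2-S9 with a bond order of 1.37, C6-C8 with a bond order of 2.56 and S9-O1 with a bond order of 1.18. C2-C6 has made 37% of its change in bond order, and O1-C8 has made 24% of its change in bond order. On average the two forming bonds stand at 30% of their change in bond order. The blind forecast that the transition state would be early holds: the transition state is early.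

How much charge has crossed between the two molecules by then? Partner A has taken up 0.05 e of charge at the transition state, and partner B has given up 0.05 e of charge at the transition state.

What remains is the energy of the climb. Energies are given in free energy (harmonic, 1 atm) at ωB97M-V/def2-TZVP//B3LYP-D3(BJ)/def2-SVP in the gas phase, unless something else is named, and a barrier is counted from the separated molecules. The electronic part comes first, with its costs of shape and its return from contact. The 12.3 kcal/mol of electronic energy to distort partner A, the 7.5 kcal/mol of electronic energy to distort partner B and the electronic interaction energy of -7.9 kcal/mol between them add up to the barrier of 11.9 kcal/mol in electronic energy above the separated molecules at B3LYP-D3(BJ)/def2-SVP in the gas phase. For the whole step the calculation arrives at a reaction energy in free energy (harmonic, 1 atm) between the separate, relaxed molecules of the two sides at ωB97M-V/def2-TZVP//B3LYP-D3(BJ)/def2-SVP in the gas phase that comes to -37.6 kcal/mol. The climb to the saddle point comes out as a 32.9 kcal/mol barrier in free energy (harmonic, 1 atm) above the separated molecules at ωB97M-V/def2-TZVP//B3LYP-D3(BJ)/def2-SVP in the gas phase. The blind forecast of 26.0 kcal/mol for the barrier in free energy (harmonic, 1 atm) above the separated molecules at ωB97M-V/def2-TZVP//B3LYP-D3(BJ)/def2-SVP in the gas phase was 6.9 kcal/mol too low.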